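Look at this step with me: `O=C(Nc1c(cccc1)N1c2c([C@](C)(C1)C(=O)O)c(Cl)[cH:6][cH:5][c:8]2O)Nc1sc2nc(ccc2n1)Cl.[CH3:9]>>O=C(Nc1c(cccc1)N1C[C@@](C2C1=[C:8](O)[C@@H:5]([CH3:9])[CH:6]C=2Cl)(C(=O)O)C)Nc1nc2c(nc(Cl)cc2)s1`. The forecaster thought that C5 would turn from planar to tetrahedral under the incoming methyl radical, and that the ring would become a delocalised radical with spin on C6, C8 and a fusion carbon. The step is an addition of a small carbon radical to a carbon of a six-membered aromatic ring.

So how high should the barrier be? The forecaster reasoned that the new carbon-carbon bond would largely pay for what the ring would give up. It thought that a methyl radical adding to a simple arene would face a small but real electronic barrier. It judged the radical to be close to neutral in polarity, so the hydroxyl and amino groups should do little through polar effects. The forecaster argued that the hydroxyl on C8 and the nitrogen on the neighbouring fusion carbon would stabilise the developing radical, and that the chlorine would add a little more, but it was probably mistaken about the nitrogen and the chlorine, which sit meta to C5 on carbons that carry little of the spin. The forecaster assumed that a C5 bearing only hydrogen would be easy to reach. It concluded that the electronic barrier should sit slightly under that of benzene.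

What does bringing two species together cost? The forecaster reasoned that this would add a free-energy charge on top, and that soft new modes at the transition state would offset part of it. Zero-point energy should add a little more. The forecaster inferred one value for the barrier from all this.

And the forming bond? The forecaster reasoned that an exothermic radical addition would give an early transition state. It expected C5-C9 to remain long there.

Now to the calculation: energies are gas-phase free energy (298 K, 1 atm, Grimme's treatment of low modes), counted from the isolated molecules. Behind energies and coordinates stands a neural network potential named OrbMol v2.

How high does the barrier lie, then? The calculation yields a 20.3 kcal/mol barrier: the blind forecast of 16.5 kcal/mol for the barrier ended up 3.8 kcal/mol too low. For the step as a whole, you get a reaction energy of -3.3 kcal/mol between the isolated, relaxed molecules of both sides. The path started from one initial conformer.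

What of the ring? In the product as drawn, C5-C6 and C8-C5 are single bonds, one on each side of C5. Here you find C5-C6 measuring 1.39 Å at the reactant end of the path and C8-C5 measuring 1.39 Å at the path's start. Next come C5-C6 measuring 1.41 Å at the saddle point and C8-C5 measuring 1.41 Å in the transition structure. Then stand C5-C6 measuring 1.50 Å at the path's product end and C8-C5 measuring 1.50 Å at the end of the path.

Now the new bond. You find C5-C9 at 1.55 Å at the end of the path. Beside that stands C5-C9 measuring 2.17 Å at the saddle point, and the forecast of 2.29 Å for C5-C9 came out 0.12 Å too long. The potential was fitted to ωB97M-V with def2-TZVPD. To match DFT on like steps, the energy of the separated reactants was raised by four tenths of a kcal/mol.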